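How high is the barrier for this ring to give off carbon dioxide, and how far does that figure depend on the surroundings?

Start with the drawing: `O=[C:9]1[CH2:3][C:7](Cl)=[CH:1][C@H:2](c2ccccc2)[O:8]1>>O=[C:9]=[O:8].Cl[C:7](=[CH2:3])/[CH:1]=[CH:2]\c1ccccc1`. The reactant is a cyclic ester with six ring atoms, and we can walk round them one at a time. C9 is the carbonyl carbon, bonded to the ring oxygen O8 and to C3. C3 is a methylene carbon with two hydrogens, and it links C9 to C7. C7 carries the chlorine and is double-bonded to C1, which carries one hydrogen. C2 carries a phenyl group and one hydrogen, it is the stereocentre of the ring, and it closes the circle through O8.

Now look at the products. Carbon dioxide, `O=[C:9]=[O:8]`, is made of C9, O8 and the carbonyl oxygen, so C9 has to part from C3 and O8 has to part from C2. Those are the two bonds that break, C3-C9 and C2-O8. What remains is the chain of C3, C7, C1 and C2, the diene `[CH2:3]=[C:7](Cl)/[CH:1]=[CH:2]\c1ccccc1`. Its double bonds stand at other places than the one in the ring: C3-C7 rises to a double bond, C1-C2 rises to a double bond, and C7-C1 drops to a single bond. In the small fragment, O8-C9 rises to a double bond. All of this is one step, so one saddle point stands between the ring and the two products, and the height of that saddle point is what you asked about.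

No structure was relaxed in a solvent: each number there rests on single points at the gas-phase geometries and is set against the gas phase; energies are electronic, at B3LYP-D3(BJ)/def2-SVP, the barrier counted from the minimum at the reactant end of the path; 0.5 kcal/mol or less counts as about the same. In the calculation, the loss of carbon dioxide from this ring has a barrier of 36.1 kcal/mol in the gas phase. With the conductor-like model, acetonitrile lowers the barrier by 2.3 kcal/mol; toluene lowers it by 1.1 kcal/mol. C7 keeps its chlorine and C2 keeps its phenyl group on the way to the diene. With SMD, acetonitrile lowers the barrier by 1.2 kcal/mol; toluene lowers it by 0.4 kcal/mol: the second counts as about the same as in the gas phase. Between the conductor-like model and SMD the barrier differs most for acetonitrile: by 1.1 kcal/mol, SMD's being the higher. The charges are IAO charges. The labelled atoms are C9, C3, C7, C1, C2 and O8, the atoms of the drawn ring, and at them C3-C9 and C2-O8 break, C3-C7, C1-C2 and O8-C9 rise to double bonds, and C7-C1 drops to a single bond. At the transition state the labelled atoms bear 0.23 e more charge, signs aside, than at the reactant end of the path. In every 100 steps computed alike whose labelled atoms bear over 0.10 e more charge, signs aside, at the transition state, acetonitrile in the conductor-like model lowers the barrier in 64, raises it in 16 and leaves it about the same in 20: this step belongs to the 64 with the lower barrier; in SMD acetonitrile lowers this step's barrier. This step's gas-phase barrier is better taken from ωB97M-V/def2-TZVP, which on the same geometries gives 44.1 kcal/mol.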